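`CC(C)(C)[c:6]1[n:2][n:8](C)[c:3](=O)[o:1]1`

A tert-butyl group stands on C6 and a methyl group stands on N8. C3 carries a doubly bonded oxygen, O1 links C3 to C6, and N2 lies between C6 and N8. The ring of the reactant has five atoms. The reaction as drawn is `CC(C)(C)[c:6]1[n:2][n:8](C)[c:3](=O)[o:1]1>>CC(C)(C)[C:6]#[N+:2][N-:8]C.O=[C:3]=[O:1]`. As drawn, from left to right, this step is a loss of carbon dioxide from a 1,3,4-oxadiazol-2(3H)-one to a nitrile imine.

Which bonds have to go? Two bonds break, C6-O1 and N8-C3. What leaves is carbon dioxide, made of C3, O1 and the oxygen on C3, while C6, N2 and N8 remain as the nitrile imine.

What would this step cost, judged from the structures alone? The forecaster argued that two bonds would have to lengthen at once before the fragments gained their own stabilization. It reasoned that the stability of carbon dioxide would lower both the barrier and the reaction energy. The forecaster thought that the nitrile imine would be a high-energy dipole, and that this dipole would make the step uphill. It judged that the tert-butyl and methyl groups would help the dipole somewhat, but that the step would still remain uphill.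

How high is the saddle point above the reactant? What follows is electronic energy at ωB97M-V/def2-TZVP on geometries from B3LYP-D3(BJ)/def2-SVP in the gas phase wherever nothing else is named, with each barrier counted from the reactant at its lowest located minimum. The calculation arrives at a barrier in electronic energy above the reactant at its lowest located minimum at ωB97M-V/def2-TZVP//B3LYP-D3(BJ)/def2-SVP in the gas phase that comes to 58.6 kcal/mol. The blind forecast of 43.0 kcal/mol for the barrier in electronic energy above the reactant at its lowest located minimum at ωB97M-V/def2-TZVP//B3LYP-D3(BJ)/def2-SVP in the gas phase came out 15.6 kcal/mol too low.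

What happens to that number from one kind of energy to the next? The first move brings a barrier in electronic energy with zero-point energy above the reactant at its lowest located minimum at ωB97M-V/def2-TZVP//B3LYP-D3(BJ)/def2-SVP in the gas phase that comes to 55.5 kcal/mol. Next along the ladder stands a barrier in enthalpy above the reactant at its lowest located minimum at ωB97M-V/def2-TZVP//B3LYP-D3(BJ)/def2-SVP in the gas phase that comes to 56.2 kcal/mol. After that comes a barrier in free energy (harmonic, 1 atm) above the reactant at its lowest located minimum at ωB97M-V/def2-TZVP//B3LYP-D3(BJ)/def2-SVP in the gas phase that comes to 53.7 kcal/mol. The calculation also holds a barrier in free energy (low modes after Grimme, 1 atm) above the reactant at its lowest located minimum at ωB97M-V/def2-TZVP//B3LYP-D3(BJ)/def2-SVP in the gas phase that comes to 54.5 kcal/mol. A standard state fixes the concentration at which each dissolved species is counted in a free energy. Changing that reference leads to a barrier in free energy (harmonic, 1 M) above the reactant at its lowest located minimum at ωB97M-V/def2-TZVP//B3LYP-D3(BJ)/def2-SVP in the gas phase that comes to 53.7 kcal/mol. Its partner is a barrier in free energy (low modes after Grimme, 1 M) above the reactant at its lowest located minimum at ωB97M-V/def2-TZVP//B3LYP-D3(BJ)/def2-SVP in the gas phase that comes to 54.5 kcal/mol.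

What do other levels make of the same geometries? Keeping the structures of the saddle point and of the minima on both sides as B3LYP-D3(BJ)/def2-SVP gave them, the barrier in electronic energy above the reactant at its lowest located minimum in the gas phase is 53.4 kcal/mol at B3LYP-D3(BJ)/def2-SVP, 56.3 kcal/mol at M06-2X/6-311+G(d,p), 59.4 kcal/mol at PBE0-D3(BJ)/def2-SVP, 56.2 kcal/mol at ωB97X-D/6-311+G(d,p) and 58.6 kcal/mol at ωB97M-V/def2-TZVP. Shift by shift, in electronic energy in the gas phase, the change from B3LYP-D3(BJ)/def2-SVP to M06-2X/6-311+G(d,p)//B3LYP-D3(BJ)/def2-SVP raises the barrier, counted from the reactant at its lowest located minimum, by 2.9 kcal/mol. Likewise, in electronic energy in the gas phase, the change from B3LYP-D3(BJ)/def2-SVP to PBE0-D3(BJ)/def2-SVP//B3LYP-D3(BJ)/def2-SVP raises the barrier, counted from the reactant at its lowest located minimum, by 6.0 kcal/mol. Finally, in electronic energy in the gas phase, the change from B3LYP-D3(BJ)/def2-SVP to ωB97X-D/6-311+G(d,p)//B3LYP-D3(BJ)/def2-SVP raises the barrier, counted from the reactant at its lowest located minimum, by 2.7 kcal/mol.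

Where does the step lead? The path ends with a 49.5 kcal/mol reaction energy in electronic energy between the minima at the two ends of the path at ωB97M-V/def2-TZVP//B3LYP-D3(BJ)/def2-SVP in the gas phase. The geometry's own level has a 43.4 kcal/mol reaction energy in electronic energy between the minima at the two ends of the path at B3LYP-D3(BJ)/def2-SVP in the gas phase. The two products show a 54.3 kcal/mol reaction energy in electronic energy between the separate, relaxed molecules of the two sides at ωB97M-V/def2-TZVP//B3LYP-D3(BJ)/def2-SVP in the gas phase. The blind forecast of 21.0 kcal/mol for the reaction energy in electronic energy between the separate, relaxed molecules of the two sides at ωB97M-V/def2-TZVP//B3LYP-D3(BJ)/def2-SVP in the gas phase came out 33.3 kcal/mol too low.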